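Read from the left side of `CCOC(=O)[C:4]1=[CH:8][CH:5]=[CH:2][C@@:1]1(C)[C:9](=O)OC>>CCOC(=O)[C@:4]1([C:9](=O)OC)[CH:8]=[CH:5][CH:2]=[C:1]1C`, the saturated ring carbon C1 carries a methyl group and a methyl ester group, attached through its carbonyl carbon C9. Its ring neighbour C4 carries an ethyl ester group and stands in a double bond to C8, and C5 and C2 are joined by the second double bond of the ring. On the right side C9 sits on C4, which bears both ester groups, while C1 keeps the methyl group and has become an olefinic ring carbon. C9-C4 forms and C9-C1 breaks in the same step. As drawn, C4-C8 drops to a single bond and C5-C2 drops to a single bond, while C1-C2 rises to a double bond and C8-C5 rises to a double bond. As drawn, from left to right, this step is a [1,5]-sigmatropic shift of an acyl group around a cyclopentadiene ring.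

The forecaster reasoned that the ethyl ester group on C4 would lose its conjugation with the ring diene. Both ester groups would then share one saturated carbon, and that should make the step uphill. The forecaster concluded that the transition state should resemble the product and lie late. The forecaster argued that on such a path C9-C1 would stretch before C9-C4 had shortened much. A single passage with no intermediate was expected, and that should mean one stage through one transition state. A migrating carbonyl carbon should pass more easily than a methyl group and less easily than a hydrogen atom. The barrier should then lie toward the upper end of that range.

Energies now enter the argument: barriers are counted from the minimum at the reactant end of the path; unless something else is named they are given in electronic energy, in the gas phase, at B3LYP-D3(BJ)/def2-SVP. Charges are IAO charges and bond orders are Wiberg bond orders in the IAO basis. Take the two bonds at C9: 23% into the stretch of the path in which the bonds change, the electronic energy at B3LYP-D3(BJ)/def2-SVP in the gas phase stands at 17.4 kcal/mol above the minimum at the reactant end of the path; C9-C4 is 2.18 Å long (bond order 0.08), C9-C1 is 1.65 Å long (0.80). Where does the transition state lie? The transition state comes at 52% of the stretch of the path in which the bonds change. The saddle point carries a 31.9 kcal/mol barrier in electronic energy above the minimum at the reactant end of the path at B3LYP-D3(BJ)/def2-SVP in the gas phase. Beside it stands a 34.2 kcal/mol barrier in electronic energy above the minimum at the reactant end of the path at ωB97M-V/def2-TZVP//B3LYP-D3(BJ)/def2-SVP in the gas phase. The blind forecast of 30.0 kcal/mol for the barrier in electronic energy above the minimum at the reactant end of the path at B3LYP-D3(BJ)/def2-SVP in the gas phase came out 1.9 kcal/mol too low, which counts as a hit. On the position of the saddle point, the blind forecast that the transition state would be late does not hold: judged by how far the bond changes have come, the transition state is central.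

Do C9-C1 and C9-C4 change together or one after the other? C9-C1 reaches half of its change at 48% of the stretch of the path in which the bonds change, and C9-C4 reaches half of its change at 55% of that stretch. As for the sequence of these two bonds, the blind forecast that C9-C1 would change before C9-C4 along the path has the numbers leaning in its favour: they put C9-C1 ahead, though not by enough on every measure for a firm call. The forecast that the path would run in one stage holds: the path runs in one stage.

Beyond the saddle point attention returns to the same two bonds: 97% into the stretch of the path in which the bonds change, the electronic energy at B3LYP-D3(BJ)/def2-SVP in the gas phase stands at 12.7 kcal/mol above the minimum at the reactant end of the path; C9-C4 is 1.57 Å long (bond order 0.85), C9-C1 is 2.28 Å long (0.06). At 97% of that stretch the path is not yet at its end: the energy there lies 8.9 kcal/mol above the minimum at the product end of the path. The calculation gives a reaction energy of 3.8 kcal/mol in electronic energy between the minima at the two ends of the path at B3LYP-D3(BJ)/def2-SVP in the gas phase.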